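What did the forecaster have in hand, and what was missing? It had the drawn reaction `N[CH:2]([OH:4])[CH2:7]C[CH:5]=[O:9]>>N[CH:2]=[O:4].C1[CH:5]([OH:9])[CH2:7]1`, the list of bonds that change, and the method to be used. It had no length, no bond order and no energy from any calculation.

The drawing itself already says a good deal. In `N[CH:2]([OH:4])[CH2:7]C[CH:5]=[O:9]` the carbon C2 carries an amino group and the hydroxyl group made of O4 and H4. C2 is joined to the methylene carbon C7, and one further methylene carbon links C7 to the aldehyde carbon C5, which is doubly bonded to O9. On the product side stand `N[CH:2]=[O:4]` and `[OH:9][CH:5]1C[CH2:7]1`. Four bonds have to be made or unmade. C2-C7 breaks. O4-H4 breaks. C7-C5 forms. One carbon already bridges these two atoms. A ring of three carbons closes. O9-H4 forms. The reacting atoms C2, O4, H4, O9, C5 and C7 make up a ring of six.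

How high should the climb be? The forecaster reasoned that an ordinary carbon-carbon bond would be traded for one inside a three-membered ring, and that this cost would be paid on the way up. It also thought that the passage of the hydrogen between the two oxygens would be poorly aligned with the closing carbon-carbon bond. The forecaster held that the amino group on C2 would help the cleavage, but that this help would come too late on the path to matter at the top. From these points it expected a high barrier.

What should the saddle point look like? The forecaster expected the hydrogen transfer to run somewhat ahead of ring closure. The bond from O4 to H4 should then be clearly stretched, while the new carbon-carbon contact should still be long. The forecaster judged that making and breaking would both be about midway, and it therefore guessed a central transition state.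

Now the geometry has to be known. At the start the calculation gives C2-C7 at 1.56 Å at the reactant end of the path and O4-H4 at 0.97 Å. At the saddle point it gives lengths of 1.90 Å for C7-C5 and 1.35 Å for O9-H4 and 2.21 Å for C2-C7 and 1.09 Å for O4-H4 at the transition state. For reference, the closed ring and the new hydroxyl group show C7-C5 at 1.50 Å at the product end of the path and O9-H4 at 0.98 Å.

Lengths alone do not tell how much bonding is left, and a second measure is needed; bond orders are Wiberg bond orders in the IAO basis and charges are IAO charges, at B3LYP-D3(BJ)/def2-SVP. For the two bonds being given up, the bond order of O4-H4 at the transition state, 0.56, is larger than that of C2-C7, 0.39. For the two being made, the bond order of C7-C5 at the transition state, 0.46, is larger than that of O9-H4, 0.30. By this measure, the guess that the hydrogen transfer would run ahead of ring closure does not hold. How far has each of the hydrogen's bonds gone? By the calculation, O4-H4 has covered 35% of the way to its product bond order at the transition state, and at the transition state, O4-H4 and O9-H4 are about equally far along. Against the carbon-carbon cleavage, at the transition state, O4-H4 is less advanced than C2-C7. What of the course of the whole path? There along the path the bonds change in one stage, and along the path C7-C5 and O4-H4 change together. Over all four, the four forming and breaking bonds have made 44% of their change in bond order on average at the transition state.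

Does charge pile up anywhere in the six-membered ring? On the carbon that changes partners the calculation finds -0.26 e on C7 at the reactant end of the path and -0.36 e on C7 at the transition state. On the oxygen that receives the hydrogen it finds -0.38 e on O9 at the reactant end of the path and -0.52 e on O9 at the transition state.

Only the energy is still open, and its convention has to be fixed beforehand: what follows is electronic energy at ωB97M-V/def2-TZVP on geometries from B3LYP-D3(BJ)/def2-SVP in the gas phase wherever nothing else is named, with each barrier counted from the minimum at the reactant end of the path. The calculation gives a 52.1 kcal/mol barrier in electronic energy above the minimum at the reactant end of the path at ωB97M-V/def2-TZVP//B3LYP-D3(BJ)/def2-SVP in the gas phase. Across the step it gives a reaction energy of 3.2 kcal/mol in electronic energy between the minima at the two ends of the path at ωB97M-V/def2-TZVP//B3LYP-D3(BJ)/def2-SVP in the gas phase.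

The guesses can now be taken one at a time. On the closing carbon-carbon bond, the blind forecast of 2.15 Å for C7-C5 at the transition state came out 0.25 Å too long. On the hydroxyl bond being given up, the forecast of 1.25 Å for O4-H4 came out 0.16 Å too long. On the place of the saddle point along the path, the blind forecast that the transition state would be central holds: the saddle point is central. On the height of the climb, the blind forecast of 50.0 kcal/mol for the barrier in electronic energy above the minimum at the reactant end of the path at ωB97M-V/def2-TZVP//B3LYP-D3(BJ)/def2-SVP in the gas phase came out 2.1 kcal/mol too low.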